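Question: in the step `CS(=O)(=O)[C-:1]([N+:2](C)=[CH2:9])[C:4](C)=[O:8]>>CS(=O)(=O)[C:1]1=[C:4](C)[O:8][CH2:9][N:2]1C`, which bonds are made and broken, and what barrier does the step have?

The step drawn here, read from left to right, is a ring closure of an acyl azomethine ylide to a 4-oxazoline.

The one bond to be made is C9-O8, and no bond is lost altogether. N2-C9 drops to a single bond, C4-O8 drops to a single bond, and C1-C4 rises to a double bond. In the reactant `[CH2:9]=[N+:2](C)[C-:1]([C:4](C)=[O:8])S(C)(=O)=O`, C1 carries the formal negative charge and is bonded to the methylsulfonyl group, N2 and C4. N2 carries the formal positive charge, a methyl group and the methylene end C9. C4 carries a methyl group and O8 as its carbonyl oxygen. The product `C[C:4]1=[C:1](S(C)(=O)=O)[N:2](C)[CH2:9][O:8]1` is a neutral five-membered ring of C1, C4, O8, C9 and N2, in which C9 stands between O8 and N2 as a methylene carbon.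

One level serves throughout, B3LYP-D3(BJ)/def2-SVP, and the energies are electronic; nothing was optimised in a solvent model: the gas-phase geometries are kept, and the energy in such a model is computed on them as they are; as its zero a barrier has the reactant at its lowest located minimum.

This step's barrier stands at 2.2 kcal/mol in the gas phase and at 3.1 kcal/mol in a conductor-like polarizable continuum model of toluene, and the shift is +0.9 kcal/mol.

Taking the 43 counted steps of the class together, the median shift of the barrier is +0.6 kcal/mol; eight of ten lie between +0.2 kcal/mol and +1.0 kcal/mol; this step, itself counted, lies within that span.

If a further step of this class is in question, the barrier in the gas phase plus 0.6 kcal/mol serves as the estimate of the one in the conductor-like model of toluene; that estimate has a margin of 0.4 kcal/mol (so far does the span reach from its median); the margin speaks of the shift alone and leaves open whether the continuum model is right; the margin of this class is larger than half of its median shift (0.4 kcal/mol against 0.6 kcal/mol): in eight of ten counted steps the barrier shifts the same way, by +0.2 kcal/mol at one end and +1.0 kcal/mol at the other.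

For the step at hand, 2.2 kcal/mol plus 0.6 kcal/mol gives 2.8 kcal/mol; the barrier computed in the conductor-like model of toluene is 3.1 kcal/mol; the gap, 0.3 kcal/mol, lies inside the margin; with nothing added the gap would be 0.9 kcal/mol.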